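Bonds to make and break in `Br/[CH:3]=[CH:2]/[CH2:4][N:7]=[N+:6]=[N-:8]>>Br[C@@H:3]([N:8]=[N+:6]=[N-:7])[CH:2]=[CH2:4]`: N8-C3 forms and N7-C4 breaks. As drawn, from left to right, this step is a [3,3]-sigmatropic shift of an allylic azide (Winstein rearrangement).

Reading the drawing: in the reactant the azide is joined to C4 through N7, and bromine stands on C3, which is double-bonded to C2. In the product the azide is joined to C3 through N8, the other end of the azide chain, so C3 carries both bromine and azide. C4 ends up as a terminal methylene. C4-C2 rises to a double bond and C2-C3 drops to a single bond. N6 stays the middle nitrogen on both sides.

Note to self: this one saddle point can be quoted as several different barriers, all correct. How high is it in bare electronic energy? Where does it stand as I go through zero-point energy, enthalpy, free energy, low modes and standard state? And how far does it move with the level on the same geometries?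

Convention for these notes: what follows is electronic energy at ωB97M-V/def2-TZVP on geometries from B3LYP-D3(BJ)/def2-SVP in the gas phase wherever nothing else is named, with each barrier counted from the reactant at its lowest located minimum. In the calculation, the starting value for this saddle point is a barrier of 29.9 kcal/mol in electronic energy above the reactant at its lowest located minimum at ωB97M-V/def2-TZVP//B3LYP-D3(BJ)/def2-SVP in the gas phase.

Zero-point energy comes next, and the saddle point has a barrier of 28.5 kcal/mol in electronic energy with zero-point energy above the reactant at its lowest located minimum at ωB97M-V/def2-TZVP//B3LYP-D3(BJ)/def2-SVP in the gas phase. For comparison, going from electronic energy to electronic energy with zero-point energy at B3LYP-D3(BJ)/def2-SVP in the gas phase lowers the barrier, counted from the reactant at its lowest located minimum, by 1.3 kcal/mol.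

Enthalpy is the next kind along, with a barrier of 28.1 kcal/mol in enthalpy above the reactant at its lowest located minimum at ωB97M-V/def2-TZVP//B3LYP-D3(BJ)/def2-SVP in the gas phase. Likewise, going from electronic energy to enthalpy at B3LYP-D3(BJ)/def2-SVP in the gas phase lowers the barrier, counted from the reactant at its lowest located minimum, by 1.8 kcal/mol.

The harmonic treatment gives a barrier of 29.9 kcal/mol in free energy (harmonic, 1 atm) above the reactant at its lowest located minimum at ωB97M-V/def2-TZVP//B3LYP-D3(BJ)/def2-SVP in the gas phase. Alongside it, going from electronic energy to free energy (harmonic, 1 atm) at B3LYP-D3(BJ)/def2-SVP in the gas phase moves the barrier, counted from the reactant at its lowest located minimum, by 0.0 kcal/mol, which counts as about the same. Switching the standard state gives a barrier of 29.9 kcal/mol in free energy (harmonic, 1 M) above the reactant at its lowest located minimum at ωB97M-V/def2-TZVP//B3LYP-D3(BJ)/def2-SVP in the gas phase, and going from electronic energy to free energy (harmonic, 1 M) at B3LYP-D3(BJ)/def2-SVP in the gas phase moves the barrier, counted from the reactant at its lowest located minimum, by 0.0 kcal/mol, which counts as about the same.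

Low modes after Grimme means that each vibration's entropy is placed between that of a harmonic oscillator and that of a free rotor, closer to the rotor the softer the vibration, while zero-point energy and enthalpy stay harmonic. With that treatment the saddle point has a barrier of 29.4 kcal/mol in free energy (low modes after Grimme, 1 atm) above the reactant at its lowest located minimum at ωB97M-V/def2-TZVP//B3LYP-D3(BJ)/def2-SVP in the gas phase. Next to it, going from electronic energy to free energy (low modes after Grimme, 1 atm) at B3LYP-D3(BJ)/def2-SVP in the gas phase moves the barrier, counted from the reactant at its lowest located minimum, by 0.5 kcal/mol, which counts as about the same. Switching the standard state here as well gives a barrier of 29.4 kcal/mol in free energy (low modes after Grimme, 1 M) above the reactant at its lowest located minimum at ωB97M-V/def2-TZVP//B3LYP-D3(BJ)/def2-SVP in the gas phase, and going from electronic energy to free energy (low modes after Grimme, 1 M) at B3LYP-D3(BJ)/def2-SVP in the gas phase moves the barrier, counted from the reactant at its lowest located minimum, by 0.5 kcal/mol, which counts as about the same.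

Now keep the geometries and swap the level. With the saddle point and the minima on both sides kept as optimised at B3LYP-D3(BJ)/def2-SVP, the barrier in electronic energy above the reactant at its lowest located minimum in the gas phase comes to 27.6 kcal/mol at B3LYP-D3(BJ)/def2-SVP, 30.2 kcal/mol at M06-2X/6-31G(d), 28.4 kcal/mol at PBE0-D3(BJ)/def2-TZVP and 29.9 kcal/mol at ωB97M-V/def2-TZVP. Taking the shifts one at a time, set against B3LYP-D3(BJ)/def2-SVP, M06-2X/6-31G(d)//B3LYP-D3(BJ)/def2-SVP raises the barrier, counted from the reactant at its lowest located minimum, by 2.6 kcal/mol, both in electronic energy in the gas phase. In the same comparison, set against B3LYP-D3(BJ)/def2-SVP, PBE0-D3(BJ)/def2-TZVP//B3LYP-D3(BJ)/def2-SVP moves the barrier, counted from the reactant at its lowest located minimum, by 0.9 kcal/mol, which counts as about the same, both in electronic energy in the gas phase.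

Last question: where does the step end up? The step shows a reaction energy in electronic energy between the minima at the two ends of the path at ωB97M-V/def2-TZVP//B3LYP-D3(BJ)/def2-SVP in the gas phase that comes to -0.8 kcal/mol. The step has a reaction energy in electronic energy between the minima at the two ends of the path at B3LYP-D3(BJ)/def2-SVP in the gas phase that comes to -1.6 kcal/mol.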